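Let us start with what sits where on the reactant, `C1CC1[C:9](/[CH:4]=[CH:3]\[CH3:2])=[O:8]`. The carbonyl carbon C9 carries the cyclopropyl ring and the oxygen O8. Next to it stands C4, joined by a double bond to C3, and C3 carries the methyl carbon C2, which holds H2 among its hydrogens. That methyl group lies cis to the carbonyl group across C3-C4. Writing in the product gives us the whole step: `C1CC1[C:9](/[CH:4]=[CH:3]\[CH3:2])=[O:8]>>C1CC1/[C:9](=[CH:4]/[CH:3]=[CH2:2])[OH:8]`.

The step drawn here, read from left to right, is a [1,5] sigmatropic shift of hydrogen from a methyl group, cis to the carbonyl group, to the oxygen of an enone or enal, giving a dienol.

Reading both sides, H2-O8 forms and H2-C2 breaks. C2-C3 rises to a double bond and C4-C9 rises to a double bond. C3-C4 drops to a single bond and C9-O8 drops to a single bond.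

How high should this climb be? The forecaster reasoned that the cis methyl group would let H2 reach O8 in one cyclic shift. It reasoned that a carbon-hydrogen bond would have to be largely broken at the saddle point. It thought the oxygen should ease the climb somewhat against an all-carbon shift, since the new bond to oxygen would be strong and polarized. The forecaster judged the cyclopropyl ring a spectator with a mild stabilizing effect on the double bond at C9.

And the far side of the path? The forecaster argued that turning a ketone into an enol should cost energy, since a carbonyl double bond would be worth more than what would replace it. It thought the conjugation of the dienol and the cyclopropyl ring should soften that penalty. The forecaster expected the step to stay endothermic.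

Now we need energies. Unless something else is named, an energy here is an electronic energy at ωB97M-V/def2-TZVP on geometries from B3LYP-D3(BJ)/def2-SVP in the gas phase and a barrier is counted from the reactant at its lowest located minimum.

The calculation finds a barrier that comes to 31.1 kcal/mol above the reactant at its lowest located minimum, in electronic energy at ωB97M-V/def2-TZVP//B3LYP-D3(BJ)/def2-SVP in the gas phase. The blind forecast of 34.0 kcal/mol for the barrier in electronic energy above the reactant at its lowest located minimum at ωB97M-V/def2-TZVP//B3LYP-D3(BJ)/def2-SVP in the gas phase proved 2.9 kcal/mol too high.

We now keep the structures and change the method. Level after level on the same structures (the saddle point and the minima on both sides, from B3LYP-D3(BJ)/def2-SVP), the barrier in electronic energy above the reactant at its lowest located minimum in the gas phase reads 28.4 kcal/mol at B3LYP-D3(BJ)/def2-SVP, 30.7 kcal/mol at M06-2X/6-311+G(d,p), 30.3 kcal/mol at M06-2X/def2-TZVP, 31.6 kcal/mol at ωB97X-D/def2-TZVP and 31.1 kcal/mol at ωB97M-V/def2-TZVP. Counting from the geometry's own level, going from B3LYP-D3(BJ)/def2-SVP to M06-2X/6-311+G(d,p)//B3LYP-D3(BJ)/def2-SVP, in electronic energy in the gas phase, raises the barrier, counted from the reactant at its lowest located minimum, by 2.3 kcal/mol. Likewise, going from B3LYP-D3(BJ)/def2-SVP to M06-2X/def2-TZVP//B3LYP-D3(BJ)/def2-SVP, in electronic energy in the gas phase, raises the barrier, counted from the reactant at its lowest located minimum, by 1.9 kcal/mol. Then, going from B3LYP-D3(BJ)/def2-SVP to ωB97X-D/def2-TZVP//B3LYP-D3(BJ)/def2-SVP, in electronic energy in the gas phase, raises the barrier, counted from the reactant at its lowest located minimum, by 3.2 kcal/mol.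

Last we surround the molecule with a continuum. Going from the gas phase to a conductor-like polarizable continuum model of acetonitrile at B3LYP-D3(BJ)/def2-SVP, in electronic energy, raises the barrier, counted from the reactant at its lowest located minimum, by 1.3 kcal/mol. With the second model of that solvent, going from the gas phase to the SMD (solvation model based on density) continuum model of acetonitrile at B3LYP-D3(BJ)/def2-SVP, in electronic energy, moves the barrier, counted from the reactant at its lowest located minimum, by 1.0 kcal/mol: the two values count as about the same. Turning to the other solvent, going from the gas phase to a conductor-like polarizable continuum model of toluene at B3LYP-D3(BJ)/def2-SVP, in electronic energy, moves the barrier, counted from the reactant at its lowest located minimum, by 0.6 kcal/mol: the two values count as about the same. Its second model completes the comparison: going from the gas phase to the SMD (solvation model based on density) continuum model of toluene at B3LYP-D3(BJ)/def2-SVP, in electronic energy, moves the barrier, counted from the reactant at its lowest located minimum, by 0.5 kcal/mol: the two values count as about the same.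

Where does the step lead? The path ends with a reaction energy of 11.7 kcal/mol between the minima at the two ends of the path, in electronic energy at ωB97M-V/def2-TZVP//B3LYP-D3(BJ)/def2-SVP in the gas phase. The two species show a reaction energy of 11.7 kcal/mol between the reactant and the product, each at its lowest located minimum, in electronic energy at ωB97M-V/def2-TZVP//B3LYP-D3(BJ)/def2-SVP in the gas phase. The geometry's own method gives a reaction energy of 12.2 kcal/mol between the minima at the two ends of the path, in electronic energy at B3LYP-D3(BJ)/def2-SVP in the gas phase. The blind forecast of 9.0 kcal/mol for the reaction energy in electronic energy between the reactant and the product, each at its lowest located minimum at ωB97M-V/def2-TZVP//B3LYP-D3(BJ)/def2-SVP in the gas phase proved 2.7 kcal/mol too low.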